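Before any number is quoted for this step, it is worth asking what the drawn structures alone establish. In `COc1ccc([C:6]#[N+:5][O-:7])cc1` the carbon C6 carries the methoxy-substituted phenyl ring and is joined to N5, which bears the formal positive charge; O7, with the formal negative charge, sits at the other end of the three-atom unit. In `CS[CH:9]=[CH2:1]` the alkene carbon C9 carries the methylthio group, while C1 is an unsubstituted methylene end. The product `COc1ccc([C:6]2=[N:5][O:7][CH2:1][C@H:9]2SC)cc1` shows what has to happen: C6-C9 forms and O7-C1 forms, so a ring closes. The triple bond C6-N5 drops to a double bond, and the double bond C9-C1 drops to a single bond. At the saddle point the reacting atoms form a ring of five atoms.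

How high is the saddle point, then, and counted in which kind of energy? A number means nothing until its convention is fixed: barriers are counted from the separated molecules; unless something else is named they are given in electronic energy, in the gas phase, at ωB97M-V/def2-TZVP//B3LYP-D3(BJ)/def2-SVP. On that footing the calculation finds a barrier of 16.6 kcal/mol in electronic energy above the separated molecules at ωB97M-V/def2-TZVP//B3LYP-D3(BJ)/def2-SVP in the gas phase.

What does the vibrational ground state do to it? With that term included the step has a barrier of 17.4 kcal/mol in electronic energy with zero-point energy above the separated molecules at ωB97M-V/def2-TZVP//B3LYP-D3(BJ)/def2-SVP in the gas phase, and going from electronic energy to electronic energy with zero-point energy at B3LYP-D3(BJ)/def2-SVP in the gas phase moves the barrier, counted from the separated molecules, by 0.8 kcal/mol, which counts as about the same.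

What comes next on the ladder? The enthalpy of activation is the difference in heat content between the saddle point and the reactants, thermal terms included. Here the computed value is a barrier of 17.0 kcal/mol in enthalpy above the separated molecules at ωB97M-V/def2-TZVP//B3LYP-D3(BJ)/def2-SVP in the gas phase, and going from electronic energy to enthalpy at B3LYP-D3(BJ)/def2-SVP in the gas phase moves the barrier, counted from the separated molecules, by 0.3 kcal/mol, which counts as about the same.

Which way does the free energy go, and by how much? In the harmonic treatment, going from electronic energy to free energy (harmonic, 1 atm) at B3LYP-D3(BJ)/def2-SVP in the gas phase raises the barrier, counted from the separated molecules, by 13.5 kcal/mol. The result is a barrier of 30.1 kcal/mol in free energy (harmonic, 1 atm) above the separated molecules at ωB97M-V/def2-TZVP//B3LYP-D3(BJ)/def2-SVP in the gas phase.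

How much hangs on the softest vibrations? Treated after Grimme, they lead to a barrier of 30.9 kcal/mol in free energy (low modes after Grimme, 1 atm) above the separated molecules at ωB97M-V/def2-TZVP//B3LYP-D3(BJ)/def2-SVP in the gas phase.

One thing still has to be known: the standard state. Kept harmonic, the other standard state gives a barrier of 28.2 kcal/mol in free energy (harmonic, 1 M) above the separated molecules at ωB97M-V/def2-TZVP//B3LYP-D3(BJ)/def2-SVP in the gas phase. With both choices changed, the same saddle point stands at a barrier of 29.0 kcal/mol in free energy (low modes after Grimme, 1 M) above the separated molecules at ωB97M-V/def2-TZVP//B3LYP-D3(BJ)/def2-SVP in the gas phase.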